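The bonds to be made and broken are read off the labelled reaction `[NH:3]=[CH2:9].C=[C:4](C)[CH:7](NC)[NH2:1]>>[H]/[N:1]=[CH:7]/NC.C=[C:4](C)[CH2:9][NH2:3]`: C9-C4 and N3-H1 form, C4-C7 and H1-N1 break. The steps of its class are taken from two public data sets and computed anew: those in which the same pattern of bonds between the same elements forms, breaks and changes in order. The first reactant is an imine whose substituents are all hydrogens: C9 is a methylene carbon with two hydrogens, joined by a double bond to N3, which bears one hydrogen. The second reactant is an open-chain diamine. Its carbon C7 bears one hydrogen, a methylamino group, an amino group through N1, and the alkene carbon C4. N1 carries two hydrogens, and one of them is H1. C4 carries a methyl group and a double bond to a terminal methylene carbon. Neither molecule holds a ring as drawn, and no atom carries a formal charge. In this step H1 passes from N1 to N3, and C4 passes from C7 to C9. C9-N3 drops to a single bond, and C7-N1 rises to a double bond. The reacting atoms form a ring of six atoms at the saddle point, running C4, C7, N1, H1, N3, C9 and back to C4. The methyl group on C4, the methylamino group on C7 and the terminal double bond at C4 stand on these atoms, and none of their bonds is among those that change. Two molecules come out. One is an amidine, new in its double bond between C7 and N1, where N1 is left with one hydrogen. The other is an allylic primary amine, new in its carbon-carbon bond from C4 to C9 and in the amino group that N3 now forms with the former H1. Electronic energies in the gas phase, barriers from the separated molecules; both levels on geometries from B3LYP-D3(BJ)/def2-SVP. At M06-2X/def2-TZVP this step's barrier is 60.2 kcal/mol, at ωB97M-V/def2-TZVP 62.1 kcal/mol: a move by +1.9 kcal/mol. The class's own record, 88 steps computed alike: a median move of +1.9 kcal/mol, eight of ten from +0.4 kcal/mol to +2.6 kcal/mol: this step lies inside that span. A next step of this class computed alike: its barrier at M06-2X/def2-TZVP plus the class's median, give or take 1.5 kcal/mol, is what to expect at ωB97M-V/def2-TZVP: it held in eight of ten or more of these steps. For this step the sum is 62.1 kcal/mol and the barrier at ωB97M-V/def2-TZVP 62.1 kcal/mol: 0.0 kcal/mol apart, within the allowance; without the median added the miss is 1.9 kcal/mol; this step is itself among the 88 steps counted.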